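Let us begin with what sits around the reacting atoms. On the board we have `COc1ccc(/[CH:8]=[CH:5]\[CH2:9][O:2][CH:4]=[CH2:3])cc1>>COc1ccc([C@@H:8]([CH2:3][CH:4]=[O:2])[CH:5]=[CH2:9])cc1`. C8 carries the aryl ring with its methoxy group, and it is double-bonded to C5. C5 is joined to the methylene carbon C9, which carries O2, and the aryl ring and C9 stand cis across C5-C8. O2 is joined in turn to C4, and C4 is double-bonded to the terminal methylene C3. Reading across to the right-hand side, C3-C8 forms and O2-C9 breaks. C4-O2 rises to a double bond, and C9-C5 rises to a double bond. C3-C4 drops to a single bond, and C5-C8 drops to a single bond. In the drawing that leaves an aldehyde at C4 and a terminal vinyl group at C5 and C9. As drawn, from left to right, this step is a Claisen-type [3,3]-sigmatropic rearrangement of an allyl vinyl or allyl aryl ether, sulfide or amine.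

What would one expect from these structures alone? The forecaster reasoned that both bond changes would belong to a single pericyclic event, with one transition state and a path in one stage. It argued that the boat arrangement should suffer eclipsing along the bonds that form and break. The forecaster thought the cis geometry at C5-C8 would soften that penalty somewhat. It concluded that the barrier should still be raised by the boat. The forecaster reasoned that the aryl ring on C8 would stabilize positive or radical character building at C8. It expected O2-C9 to weaken while C3-C8 was still long, so the cleavage should run ahead of the bond formation. The forecaster pictured a central transition state.

Now to the calculation. The level is B3LYP-D3(BJ)/def2-SVP in the gas phase, the energies are given in electronic energy and a barrier is counted from the minimum at the reactant end of the path, unless something else is named. The transition state computed for this step is a boat; the chair lies lower in energy. Bond orders are Wiberg bond orders in the IAO basis. We put a finger on C3-C8 and O2-C9. At 26% of the stretch of the path in which the bonds change, the electronic energy at B3LYP-D3(BJ)/def2-SVP in the gas phase is 30.5 kcal/mol above the minimum at the reactant end of the path, with C3-C8 at 2.66 Å (bond order 0.13), O2-C9 at 1.87 Å (0.53).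

Where does the transition state lie? The transition state lies at 40% of the stretch of the path in which the bonds change. The blind forecast that the transition state would be central holds: the two forming and breaking bonds have made 46% of their change in bond order at the transition state, on average: by that measure (under 40% early, over 60% late) it is central; where it lies on the way, in per cent of the stretch, is another measure.

How high is that saddle point? The calculation gives a 40.1 kcal/mol barrier above the minimum at the reactant end of the path, in electronic energy at ωB97M-V/def2-TZVP//B3LYP-D3(BJ)/def2-SVP in the gas phase. Next to it we write a 32.7 kcal/mol barrier above the minimum at the reactant end of the path, in electronic energy at B3LYP-D3(BJ)/def2-SVP in the gas phase. The blind forecast of 28.0 kcal/mol for the barrier in electronic energy above the minimum at the reactant end of the path at B3LYP-D3(BJ)/def2-SVP in the gas phase was 4.7 kcal/mol too low.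

Do C3-C8 and O2-C9 change together or one after the other? The blind forecast that O2-C9 would change before C3-C8 along the path holds: along the path O2-C9 changes before C3-C8. On the board we note that O2-C9 is half changed at 30% of the stretch of the path in which the bonds change, and C3-C8 is half changed at 61% of that stretch. O2-C9 is further along than C3-C8 at the transition state. The blind forecast that the path would run in one stage holds: the path has a single stage.

We look again at C3-C8 and O2-C9 beyond the saddle point. At 75% of the stretch of the path in which the bonds change, the electronic energy at B3LYP-D3(BJ)/def2-SVP in the gas phase is 21.7 kcal/mol above the minimum at the reactant end of the path, with C3-C8 at 2.06 Å (bond order 0.67), O2-C9 at 2.40 Å (0.06). At 75% of that stretch the path is not yet at its end: the energy there lies 34.3 kcal/mol above the minimum at the product end of the path. The step has a reaction energy that comes to -12.6 kcal/mol between the minima at the two ends of the path, in electronic energy at B3LYP-D3(BJ)/def2-SVP in the gas phase.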